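`O=[C:5]=[CH:3]F.CC(C)[CH:4]=[O:9]`

A fluorine and one hydrogen sit on C3, and that carbon is joined by a double bond to C5, which carries no group of its own and bears only a doubly bonded oxygen. This molecule is fluoroketene, `O=[C:5]=[CH:3]F`: a chain of two carbons and one oxygen, with a double bond on each side of C5. The other molecule is isobutyraldehyde, `CC(C)[CH:4]=[O:9]`. Its carbonyl carbon, C4, holds one hydrogen and an isopropyl group, whose branching carbon stands directly on C4 and carries two methyl groups. Its carbonyl oxygen, O9, is bonded to C4 alone.

Two bonds form between these molecules: C3 joins C4 in the new bond C3-C4, and C5 joins O9 in the new bond C5-O9. In the same step, C3-C5 drops to a single bond and C4-O9 drops to a single bond. Every atom of both molecules ends up in one product, and the doubly bonded oxygen on C5 stays in place.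

The product, `CC(C)[C@H:4]1[C@@H:3](F)[C:5](=O)[O:9]1`, is a cyclic ester with a ring of four atoms, three carbons and one oxygen. The fluorine stays on C3, which keeps its hydrogen and now stands in the ring between C4 and C5. The isopropyl group stays on C4, which keeps its hydrogen too and is bonded to C3 and to the ring oxygen O9. C5 is the ester carbon, bonded to C3 and O9, with its doubly bonded oxygen outside the ring. The fluorine and the isopropyl group therefore stand on neighbouring ring carbons, and C3 and C4 are both stereocentres as drawn.

For this reaction's class there is a card, counted over 30 reactions that we computed ourselves; as drawn, each is a [2+2] cycloaddition of a ketene with a carbonyl compound to a beta-lactone, and each has a path that joins its two ends; all of them pair a monosubstituted ketene with an aliphatic aldehyde, and have 7 to 9 non-hydrogen atoms in all. Energies are electronic energies at ωB97M-V/def2-TZVP//B3LYP-D3(BJ)/def2-SVP in the gas phase; a barrier counts from the separated molecules. Eight of ten barriers of the card lie between 11.7 kcal/mol and 23.1 kcal/mol; the median is 18.2 kcal/mol. As an estimate for a member left out, the median of the others has a mean absolute error of 3.0 kcal/mol; for 50% of the members it lies within two kcal/mol. Made without this reaction, the estimate is 18.2 kcal/mol. Calculated, the barrier is 18.4 kcal/mol. This barrier lies inside the span in which eight of ten of the card's barriers lie. The estimate missed by 0.2 kcal/mol, too low; that is smaller than the card's mean error of 3.0 kcal/mol. At the saddle point, for C3-C4 the card's middle eight tenths run from 2.32 Å to 2.46 Å, the card's estimate is 2.39 Å, the calculated length 2.46 Å; for C5-O9 the card's middle eight tenths run from 1.59 Å to 1.80 Å, the card's estimate is 1.75 Å, the calculated length 1.55 Å. As judged by how far its bonds have changed, the saddle point is central.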